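`C[C:7](=[NH:3])[CH3:8].O[NH2:6]`

The forecaster thought first of how many bonds would have to change in one motion. It reasoned that this should be no ordinary polar addition. The forecaster judged the hydrogen on C8 to be poorly acidic and the hydrogen on N6 only mildly protic. It reasoned that joining two hydrogens of like character into dihydrogen should be costly in itself. The forecaster argued that closing a three-membered ring would add to the cost, and it thought that the hydroxyamino group would give small help in return. A very high barrier was therefore expected.

What do the drawn structures show? The reactants are `C[C:7](=[NH:3])[CH3:8]` and `O[NH2:6]`, and the products are `C[C:7]1([NH:6]O)[NH:3][CH2:8]1` and `[H][H]`. Between the two sides C7-N6 forms and C8-N3 forms, which closes a ring of three atoms: C7, N3 and C8. C8-H8 breaks, N6-H6 breaks, and H8-H6 forms. The double bond C7-N3 drops to a single bond. At the saddle point the reacting atoms make a ring of six atoms.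

Where did the forecaster place the transition state? The forecaster reasoned that the products should lie above the reactants, since a small ring and dihydrogen would be bought with a carbon-nitrogen double bond. It concluded that the transition state should therefore be late, with both new carbon-nitrogen bonds expected to be fairly short.

Which of the two bonds to nitrogen did it think the shorter? The forecaster pictured C7-N6 as a nucleophilic attack on the imine carbon and expected it to be the more advanced of the two. It reasoned that C8-N3 would have to wait for C8-H8 to loosen, so that this bond should be somewhat longer.

What does the geometry of the saddle point look like? The calculation gives H8-H6 at 0.93 Å and C8-N3 at 2.16 Å and C7-N6 at 1.55 Å and C8-H8 at 1.61 Å and N6-H6 at 1.51 Å at the transition state. On the two new bonds to nitrogen: C7-N6 at the transition state, 1.55 Å, is shorter than C8-N3, 2.16 Å.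

How far has each bond changed there? Here by bond order is meant the Wiberg bond order in the IAO basis, by charge the IAO charge, at B3LYP-D3(BJ)/def2-SVP on the data set's geometries. For the addition at the imine carbon, C7-N6 stands at 84% of its change in bond order at the transition state, and for the ring closure, C8-N3 stands at 40% of its change in bond order. For the two bonds to hydrogen that break, at the transition state, N6-H6 and C8-H8 are about equally far along. For dihydrogen, H8-H6 stands at 52% of its change in bond order at the transition state. The former double bond shows a C7-N3 bond order of 1.10. Over the whole set, on average the several forming and breaking bonds stand at 61% of their change in bond order, and the calculation gives a synchronicity of 0.88 at the transition state.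

How is charge spread over the two hydrogens that meet? The calculation finds H8 with a charge of -0.08 e at the transition state and H6 with a charge of 0.14 e.

How high is the saddle point? A word on conventions comes before the energies: energies are given in electronic energy at B3LYP-D3/TZVP in the gas phase, unless something else is named, and a barrier is counted from the separate reactants, each as the data set optimised it on its own. The RGD1 data set reports no path followed from this saddle point at a DFT level; it assigned the saddle point to this reaction with a trained classifier; the energies, at B3LYP-D3/TZVP, are the set's own, and the bond orders and charges are ours, at B3LYP-D3(BJ)/def2-SVP on the set's geometries. The calculation gives a 100.8 kcal/mol barrier in electronic energy at B3LYP-D3/TZVP in the gas phase (above the separate reactants, each as the data set optimised it on its own). For the balance between the two sides it gives a reaction energy in electronic energy at B3LYP-D3/TZVP in the gas phase (between the molecules of the two sides, each as the data set optimised it on its own) that comes to 35.7 kcal/mol. For the way back it gives a reverse barrier in electronic energy at B3LYP-D3/TZVP in the gas phase (above the separate products, each as the data set optimised it on its own) that comes to 65.1 kcal/mol.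

What became of the forecast, item by item? On the barrier: the blind forecast of 98.0 kcal/mol for the barrier in electronic energy at B3LYP-D3/TZVP in the gas phase (above the separate reactants, each as the data set optimised it on its own) was 2.8 kcal/mol too low. On the position of the transition state: the blind forecast that the transition state would be late holds: the transition state is late. On the ring-closing bond: the blind forecast of 2.05 Å for C8-N3 at the transition state was 0.11 Å too short, which counts as a hit. On the bond to the imine carbon: the forecast of 1.95 Å for C7-N6 was 0.40 Å too long.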